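In `C[N:9]=[N+:1]=[N-:6].CC(=O)c1ccc([C:4]#[CH:3])cc1>>CC(=O)c1ccc(-[c:4]2[n:9](C)[n:1][n:6][cH:3]2)cc1`, a methyl group sits on N9 at one end of a chain of three nitrogens, while N1 in the middle carries a formal positive charge and N6 at the other end a formal negative one and no substituent. On the alkyne, C4 bears a benzene ring with an acetyl group at the opposite ring position, and C3 bears a hydrogen. As drawn, from left to right, this step is a 1,3-dipolar cycloaddition of an azide to an alkyne. Two bonds form, N9-C4 and N6-C3. The product has a five-membered ring with three nitrogens and two carbons.

One saddle point separates these two sides, yet its barrier can be quoted in several ways. How high is the climb from the separated molecules? What becomes of that number under another kind of energy? What do other levels give on the same structures, and what does a continuum medium do to it?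

For the starting value, unless something else is named, barriers are counted from the separated molecules and given in electronic energy, in the gas phase, at ωB97M-V/def2-TZVP//B3LYP-D3(BJ)/def2-SVP. The calculation finds an 18.7 kcal/mol barrier in electronic energy above the separated molecules at ωB97M-V/def2-TZVP//B3LYP-D3(BJ)/def2-SVP in the gas phase. Zero-point energy comes next, with a 19.4 kcal/mol barrier in electronic energy with zero-point energy above the separated molecules at ωB97M-V/def2-TZVP//B3LYP-D3(BJ)/def2-SVP in the gas phase. The saddle point then has a 19.0 kcal/mol barrier in enthalpy above the separated molecules at ωB97M-V/def2-TZVP//B3LYP-D3(BJ)/def2-SVP in the gas phase. Passing to free energy, the calculation reports a 31.3 kcal/mol barrier in free energy (harmonic, 1 atm) above the separated molecules at ωB97M-V/def2-TZVP//B3LYP-D3(BJ)/def2-SVP in the gas phase. Treating the low modes separately gives a 32.3 kcal/mol barrier in free energy (low modes after Grimme, 1 atm) above the separated molecules at ωB97M-V/def2-TZVP//B3LYP-D3(BJ)/def2-SVP in the gas phase.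

The standard state of a dissolved species is the reference concentration at which its free energy is quoted, in place of a reference pressure. With that change, the harmonic treatment gives a 29.4 kcal/mol barrier in free energy (harmonic, 1 M) above the separated molecules at ωB97M-V/def2-TZVP//B3LYP-D3(BJ)/def2-SVP in the gas phase. The low-mode treatment gives a 30.4 kcal/mol barrier in free energy (low modes after Grimme, 1 M) above the separated molecules at ωB97M-V/def2-TZVP//B3LYP-D3(BJ)/def2-SVP in the gas phase.

Now the geometries stay fixed and the electronic method changes. In the calculation, keeping the structures of the saddle point and of the minima on both sides as B3LYP-D3(BJ)/def2-SVP gave them, the barrier in electronic energy above the separated molecules in the gas phase is 13.1 kcal/mol at B3LYP-D3(BJ)/def2-SVP, 12.0 kcal/mol at B3LYP-D3(BJ)/6-31G(d), 16.9 kcal/mol at B3LYP-D3(BJ)/def2-TZVP, 18.4 kcal/mol at ωB97X-D/6-311+G(d,p) and 18.7 kcal/mol at ωB97M-V/def2-TZVP. Each of three levels can be set against the one that supplied the structures. For a change of basis set, from B3LYP-D3(BJ)/def2-SVP to B3LYP-D3(BJ)/6-31G(d)//B3LYP-D3(BJ)/def2-SVP the barrier, counted from the separated molecules, falls by 1.1 kcal/mol; both barriers are in electronic energy in the gas phase. With a second basis set, from B3LYP-D3(BJ)/def2-SVP to B3LYP-D3(BJ)/def2-TZVP//B3LYP-D3(BJ)/def2-SVP the barrier, counted from the separated molecules, rises by 3.8 kcal/mol; both barriers are in electronic energy in the gas phase. With a change of functional as well, from B3LYP-D3(BJ)/def2-SVP to ωB97X-D/6-311+G(d,p)//B3LYP-D3(BJ)/def2-SVP the barrier, counted from the separated molecules, rises by 5.3 kcal/mol; both barriers are in electronic energy in the gas phase.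

The surroundings of the molecules come last. At B3LYP-D3(BJ)/def2-SVP, in electronic energy, a conductor-like polarizable continuum model of acetonitrile in place of the gas phase raises the barrier, counted from the separated molecules, by 2.1 kcal/mol. Then, at B3LYP-D3(BJ)/def2-SVP, in electronic energy, the SMD (solvation model based on density) continuum model of acetonitrile in place of the gas phase raises the barrier, counted from the separated molecules, by 1.2 kcal/mol. Next, at B3LYP-D3(BJ)/def2-SVP, in electronic energy, a conductor-like polarizable continuum model of toluene in place of the gas phase raises the barrier, counted from the separated molecules, by 1.3 kcal/mol. Then, at B3LYP-D3(BJ)/def2-SVP, in electronic energy, the SMD (solvation model based on density) continuum model of toluene in place of the gas phase moves the barrier, counted from the separated molecules, by 0.1 kcal/mol: the two values count as about the same.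

The step shows a -67.8 kcal/mol reaction energy in electronic energy between the minima at the two ends of the path at B3LYP-D3(BJ)/def2-SVP in the gas phase. The path ends with a -69.8 kcal/mol reaction energy in electronic energy between the minima at the two ends of the path at ωB97M-V/def2-TZVP//B3LYP-D3(BJ)/def2-SVP in the gas phase.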